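Start with the drawing, as read off a whiteboard: `C[C:8]1=[CH:3][C:6](=O)[C@H:2]1C1CC1>>C/[C:8]([CH:3]=[C:6]=O)=[CH:2]\C1CC1`. The starting material is a four-membered ring holding a ketone and one carbon-carbon double bond. Going round the ring, C6 is the carbonyl carbon, C3 next to it carries one hydrogen, C8 carries the methyl group, and C2 carries one hydrogen and the cyclopropyl group. The ring double bond runs between C8 and C3. C2 is the one stereocentre as drawn, and it stands next to the carbonyl carbon on the other side from C3. The methyl group and the cyclopropyl group both appear intact on the right-hand side, still on the same carbons. That side has an open chain, with the oxygen at the end of a carbon-carbon-oxygen run of double bonds, and C2 is no longer a stereocentre there.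

The step drawn here, read from left to right, is an electrocyclic ring opening of a cyclobutenone to a vinylketene.

Laying the two sides next to each other gives the list of changes. C6-C2 breaks. C6-C3 rises to a double bond, C8-C2 rises to a double bond, and C3-C8 drops to a single bond. Four bonds change, but only one link between atoms is cut; the other three stay connected and change their order.

For anyone handling this ring, the questions are plain. How much energy does it take to get across? Where along the path does the transition state lie? And how do the two ends compare in energy?

Barriers are counted from the minimum at the reactant end of the path; unless something else is named they are given in electronic energy, in the gas phase, at B3LYP-D3(BJ)/def2-SVP. To follow the bonds by number, note that the bond orders are of Wiberg's kind, in the IAO basis.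

Keep your eye on the ring bond C6-C2, the one that breaks. At 3% of the stretch of the path in which the bonds change the electronic energy at B3LYP-D3(BJ)/def2-SVP in the gas phase is 9.7 kcal/mol above the minimum at the reactant end of the path, with C6-C2 at 1.66 Å (bond order 0.85).

Next, turn to the same bond at the middle of that stretch, with the carbonyl carbon and C2 in view. At 50% of that stretch the energy is 23.8 kcal/mol, with C6-C2 at 2.04 Å (bond order 0.52).

At 50% of that stretch the path is not yet at its end: the energy there lies 24.1 kcal/mol above the minimum at the product end of the path. The step as a whole has a reaction energy of -0.3 kcal/mol in electronic energy between the minima at the two ends of the path at B3LYP-D3(BJ)/def2-SVP in the gas phase.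

How high does the path go, and where is its top? For the climb the calculation gives a barrier in electronic energy above the minimum at the reactant end of the path at B3LYP-D3(BJ)/def2-SVP in the gas phase that comes to 24.4 kcal/mol, set beside a barrier in electronic energy above the minimum at the reactant end of the path at ωB97M-V/def2-TZVP//B3LYP-D3(BJ)/def2-SVP in the gas phase that comes to 27.9 kcal/mol. As for its place, the transition state lies at 56% of the stretch of the path in which the bonds change.

What kind of saddle point is this? Judged by how far the bond changes have come, the transition state is central.

Now the one bond that is cut. C6-C2 is half changed at 53% of the stretch of the path in which the bonds change.

And the shape of the whole profile? The path runs in one stage.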